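How far along its path does the saddle point of this step lie, and does the step stand with its class?

Let us begin with what the drawing itself holds: `Clc1cccc([C@H:1]([CH:6]=[CH2:7])[O:3][C:4]#[N:2])c1>>Clc1cccc(/[CH:1]=[CH:6]/[CH2:7][N:2]=[C:4]=[O:3])c1`. On the left, C1 carries four different groups: a hydrogen, a benzene ring, the vinyl group made of C6 and C7, and the cyanate group through O3. The drawing marks C1 as a stereocentre. The benzene ring bears a chlorine, and one ring carbon lies between the carbon that holds the chlorine and the carbon joined to C1. Next door, C6 carries one hydrogen, and C7 is a methylene end with two hydrogens and no other group. The cyanate group is an unbranched chain: O3 is joined to C4, and C4 is joined to N2 by a triple bond. None of these three atoms bears a substituent, and N2 is the free end of the chain. On the right, C1 keeps its hydrogen and its benzene ring, and the chlorine stands where it stood. C7 is now a methylene group between C6 and N2, and the chain runs from N2 through C4 to O3, with O3 as its free end.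

The step drawn here, read from left to right, is a [3,3]-sigmatropic rearrangement of an allylic cyanate or thiocyanate to an isocyanate or isothiocyanate.

Now compare the two drawings atom by atom. N2-C7 forms, joining the free end of the chain to the methylene end of the vinyl group. O3-C1 breaks, freeing C1 from oxygen. Four further bonds keep their atoms and change their order, and the drawn structures show each change. C4-O3 rises to a double bond. N2-C4 drops from a triple to a double bond, which leaves C4 with two double bonds in the isocyanate group. C1-C6 rises to a double bond, and this new double bond stands directly on the benzene ring and is drawn trans. C6-C7 drops to a single bond. The stereocentre at C1 is gone on the right. At the saddle point the reacting atoms C1, C6, C7, N2, C4 and O3 form a ring of six atoms.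

A bond's progress is the share made of its change in Wiberg bond order from end to end of the path; the energies, electronic, in the gas phase, at B3LYP-D3(BJ)/def2-SVP, count from the minimum at the reactant end of the path.

9.7 kcal/mol up to the saddle point, -34.8 kcal/mol from end to end of the path.

The saddle point has N2-C7 at 2.66 Å (bond order 0.11) and O3-C1 at 1.99 Å (bond order 0.36).

At the saddle point the two forming and breaking bonds have come 34% of their way on the mean; its class, 162 steps computed alike, has a median of 38%, with eight of ten from 34% to 41%: this step lies at the lower edge of that span, within a point of its end.

Of these steps the half with a reaction energy of -29.8 kcal/mol or under has its saddle points at a median of 36%, the other half at 40%: in this class the bonds have come less far at the saddle points of the more downhill steps; this step is of the more downhill half.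

Taken class by class, 87 classes computed alike: the classes' saddle points lie at a median of 27% in the third with the most downhill median reaction energies (-107.9 kcal/mol to -31.5 kcal/mol), 39% in the middle third, 51% in the third at the uphill end (-9.5 kcal/mol to +39.7 kcal/mol); this step's class, at -29.8 kcal/mol, belongs to the middle third; for related steps textbooks know this direction, the more downhill the earlier the saddle point, as the Hammond postulate.

A next step of this step's class has 4 points to allow for around the class's median: eight of ten or more of its steps keep within that; less far the more downhill that next step is. For steps of this kind the more reliable ωB97M-V/def2-TZVP puts the reaction energy about 6 kcal/mol higher than B3LYP-D3(BJ)/def2-SVP does, which would make it about -29 kcal/mol for this step. ωB97M-V/def2-TZVP also gives this step a barrier of 15.2 kcal/mol. At ωB97M-V/def2-TZVP the median reaction energy for this step's class would be about -24 kcal/mol in place of -29.8 kcal/mol.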